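`CC(C)[N+:5](=[CH2:1])[B-:6](F)(F)[CH2:8]/[CH:9]=[CH:2]/C>>CC(C)[N:5]([CH2:1][C@H:2](C)[CH:9]=[CH2:8])[B:6](F)F`

`C[N+:5](=[CH2:1])[B-:6](F)(F)[CH2:8]/[CH:9]=[CH:2]/C>>C[N:5]([CH2:1][C@@H:2](C)[CH:9]=[CH2:8])[B:6](F)F`

Taken from left to right as drawn, each of the two reactions is a transfer of the allyl group from boron to the imine carbon within the adduct of an allylborane with an imine, over a ring of six, giving an aminoborane.

The isopropyl member carries an isopropyl group on N5 where the methyl member carries a methyl group, and this is the single change between the two structures. The left-hand side of each reaction is one molecule with a formal positive charge on N5 and a formal negative charge on B6. In it, N5 is double-bonded to the methylene carbon C1 and single-bonded to B6, and B6 bears two fluorine atoms and a four-carbon chain attached through C8, with a double bond between C9 and C2. The right-hand side is one neutral molecule, an aminoborane in which C1 links N5 to C2, and C2 bears the vinyl unit C9 and C8. C2-C1 is a new bond there, and C8-B6 is lost. C9-C8 rises to a double bond. C2-C9 drops to a single bond, and N5-C1 drops to a single bond. On both sides the varied group stands on N5, an atom whose bond to C1 changes, and next to C1 and B6, which each gain or lose a bond to carbon.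

The four reaction energies are computed at B3LYP-D3(BJ)/def2-SVP for the gas phase; neither kind of energy has structures of its own: structures and harmonic frequencies are those of B3LYP-D3(BJ)/def2-SVP; one definition serves both members: right-hand side less left-hand side, taken between the reactant and the product, each at its lowest located minimum; a difference of 1.0 kcal/mol or less is too close to call; above that, the lower reaction energy is the more negative or less positive one; free energy is meant at 298.15 K, with each molecule as an ideal gas at 1 atm.

For the reaction energy in electronic energy the calculation returns -22.3 kcal/mol for the isopropyl member and -23.4 kcal/mol for the methyl member; the methyl member's reaction energy is the lower of the two, by 1.1 kcal/mol.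

Taken in free energy, the reaction energy is -20.4 kcal/mol in the isopropyl member's case and -22.0 kcal/mol in the methyl member's, so that the methyl member lies 1.6 kcal/mol lower.

Subtracting the isopropyl member's reaction energy from the methyl member's gives the energy of a formal exchange: the methyl member's reaction forwards, the isopropyl member's backwards.

The shifts from electronic energy to free energy are +1.9 kcal/mol (the isopropyl member) and +1.4 kcal/mol (the methyl member); with its sign, the difference is -1.1 kcal/mol before and -1.6 kcal/mol after the change, 0.5 kcal/mol apart.

Within the class (182 counted pairs from 134 reactions), the median sizes are 1.7 kcal/mol for the shift of a reaction energy and 0.5 kcal/mol for the change of a difference; in eight pairs out of ten the change stays at 0.9 kcal/mol or less; a lower member can be named in electronic energy in 102 pairs: in free energy the same member is lower in 87, the other in none, and the call is too close in 15; this pair was itself counted for the class.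

If a further pair from the class is to be judged, the difference in free energy can be put equal to the one in electronic energy, a rule that is off by 0.9 kcal/mol or less eight times out of ten; the lower member stays the lower in 87 of 102 pairs that can be ranked; for a single reaction energy the median shift is 1.7 kcal/mol: at least twice a difference's 0.5 kcal/mol; agreement between the two settings is counted; the accuracy of the harmonic treatment is a separate matter.

This pair's own difference changes by 0.5 kcal/mol between the two settings, within the rule's 0.9 kcal/mol; in electronic energy as in free energy, the lower reaction energy belongs to the methyl member.

How often such an estimate holds was counted on some computed cases of the class; for further cases it may hold less often.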